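Start with the drawing: `C(/[CH:8]=[CH:4]/[C:7](CCc1ccccc1)=O)Cc1ccccc1.C(C(=O)OC)[S-:9]>>COC(=O)C[S:9][C@H:8](/[CH:4]=[C:7](\CCc1ccccc1)[O-])CCc1ccccc1`. On the left, the substrate has the carbonyl carbon C7 joined to C4, and C4 doubly bonded to C8. C7 and C8 each carry a two-carbon chain ending in a phenyl ring. The thioglycolate thiolate has its negative charge on S9, and a methylene links S9 to the methyl ester group. Reading to the right, C8-S9 forms, C4-C8 becomes a single bond, C7-C4 becomes double and the bond from C7 to oxygen becomes single; in the product the negative charge sits on the oxygen on C7.

In kind, the step is a conjugate addition of a thiolate to an unsaturated carbonyl compound.

The forecaster saw the drawings, the changing bonds, the method and what was asked, but no number. The forecaster reasoned that the soft, polarisable thiolate would suit the soft carbon C8. It reasoned that the ester group should stabilise the sulfur charge through induction and that the nucleophile would be a little less eager than a simple alkyl thiolate. The forecaster thought the alkyl chain on C8 would reduce its electrophilicity through donation. It judged that the alkyl-substituted enone would give an enolate with no extra delocalisation. The forecaster argued that in the gas phase ion-dipole attraction would hold the reactants together well. It reasoned that the new carbon-sulfur bond should pay for the lost pi bond, and that the step should be nearly balanced. The forecaster concluded that a balanced step with a delocalised anion should have a barrier that stays below those of typical neutral additions. It expected a transition state near the middle, with the forming bond clearly longer than a finished carbon-sulfur single bond.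

Both energies and geometries were taken from a neural network potential named OrbMol v2. The potential approximates ωB97M-V with def2-TZVPD. Energies and geometries both include a correction from a small network taught on similar steps at the potential's target DFT level.

Counting starts at the partners' complex, in gas-phase electronic energy.

How high is the climb? The computation shows a barrier of 12.5 kcal/mol. The blind forecast of 9.0 kcal/mol for the barrier proved 3.5 kcal/mol too low. The step comes with an energy change of 10.2 kcal/mol between the path's two minima. At this level, and counted from the complex, the step is more uphill than the near balance the forecaster expected. Only one starting conformer and arrangement of the partners was followed.

Now the bonds. GFN2-xTB supplied charges and Wiberg bond orders. The saddle point has a bond order of 0.49 for C8-S9 at the saddle, next to a bond order of 1.40 for C4-C8 and a bond order of 1.27 for C7-C4. On the charge between the two partners, the substrate has taken up electron density at the saddle point, and the thioglycolate thiolate has given up electron density at the saddle point.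

Last, the distance between carbon and sulfur: the optimised structures have C8-S9 at 1.90 Å at the product end and C8-S9 at 2.23 Å at the transition state. The forecast of 2.40 Å for C8-S9 lay 0.17 Å too long. One barrier of the step, forward or back, is near the error of the method. The saddle point lies below the separated partners.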